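`C[C:2]([O:7][C@H:4](OC(F)(F)F)[CH:8]=[CH2:5])=[CH2:1]`

Notes to self on what "the barrier" means for this rearrangement. The ring in which the bonds change runs C1, C2, O7, C4, C8, C5: six atoms, and in the optimised saddle point they form a chair. The reactant is `C[C:2]([O:7][C@H:4](OC(F)(F)F)[CH:8]=[CH2:5])=[CH2:1]`, the product `C[C:2](=[O:7])[CH2:1][CH2:5]/[CH:8]=[CH:4]/OC(F)(F)F`. Reading the drawings: C1-C5 forms and O7-C4 breaks. C2-O7 rises to a double bond, C4-C8 rises to a double bond. C1-C2 drops to a single bond, C8-C5 drops to a single bond. The trifluoromethoxy group stays on C4 throughout, and the methyl group stays on C2, which ends as the ketone carbon.

Only one molecule, one saddle point. How high is it, and how does the answer depend on what kind of energy I quote and where I start counting?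

Convention for these notes: energies are given in electronic energy at ωB97M-V/def2-TZVP//B3LYP-D3(BJ)/def2-SVP in the gas phase, unless something else is named, and a barrier is counted from the reactant at its lowest located minimum. For the chair saddle point the calculation gives a barrier of 34.4 kcal/mol in electronic energy above the reactant at its lowest located minimum at ωB97M-V/def2-TZVP//B3LYP-D3(BJ)/def2-SVP in the gas phase.

Now the kinds of energy. As the starting correction, going from electronic energy to electronic energy with zero-point energy at B3LYP-D3(BJ)/def2-SVP in the gas phase lowers the barrier, counted from the reactant at its lowest located minimum, by 1.1 kcal/mol. With that included I get a barrier of 33.3 kcal/mol in electronic energy with zero-point energy above the reactant at its lowest located minimum at ωB97M-V/def2-TZVP//B3LYP-D3(BJ)/def2-SVP in the gas phase. Next the thermal part: going from electronic energy to enthalpy at B3LYP-D3(BJ)/def2-SVP in the gas phase lowers the barrier, counted from the reactant at its lowest located minimum, by 1.5 kcal/mol. The enthalpy of activation is the enthalpy difference between the saddle point and the starting minimum, meaning the electronic energy difference plus the zero-point and thermal corrections of both. The computed value is a barrier of 32.9 kcal/mol in enthalpy above the reactant at its lowest located minimum at ωB97M-V/def2-TZVP//B3LYP-D3(BJ)/def2-SVP in the gas phase. Then the free energy: going from electronic energy to free energy (harmonic, 1 atm) at B3LYP-D3(BJ)/def2-SVP in the gas phase moves the barrier, counted from the reactant at its lowest located minimum, by 0.1 kcal/mol, which counts as about the same. The number to quote in that kind is a barrier of 34.3 kcal/mol in free energy (harmonic, 1 atm) above the reactant at its lowest located minimum at ωB97M-V/def2-TZVP//B3LYP-D3(BJ)/def2-SVP in the gas phase. What does the standard state do in a step with one molecule on each side? Changing it leaves me with a barrier of 34.3 kcal/mol in free energy (harmonic, 1 M) above the reactant at its lowest located minimum at ωB97M-V/def2-TZVP//B3LYP-D3(BJ)/def2-SVP in the gas phase.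

Now the starting point of the count. Following the path back from the saddle point ends in a minimum of its own. For that starting point the calculation finds a barrier of 28.4 kcal/mol in electronic energy above the minimum at the reactant end of the path at ωB97M-V/def2-TZVP//B3LYP-D3(BJ)/def2-SVP in the gas phase. When quoting, always say which minimum is the zero.

Finally the low modes, back at the usual zero: going from electronic energy to free energy (low modes after Grimme, 1 atm) at B3LYP-D3(BJ)/def2-SVP in the gas phase moves the barrier, counted from the reactant at its lowest located minimum, by 0.5 kcal/mol, which counts as about the same. The value I will carry forward is a barrier of 33.9 kcal/mol in free energy (low modes after Grimme, 1 atm) above the reactant at its lowest located minimum at ωB97M-V/def2-TZVP//B3LYP-D3(BJ)/def2-SVP in the gas phase.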